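Seeing `C/[CH:4]=[CH:5]\[C:8](=O)[CH2:1]N>>C[CH:4]([CH:5]=[C:8]=O)[CH2:1]N`, the forecaster thought of a migration: the aminomethyl carbon C1 would leave the carbonyl carbon C8 and settle on the alkene carbon C4.

What do the drawn structures demand? On the left, C4 carries the methyl group and a double bond to C5, C5 is joined to C8, and C8 carries the oxygen and the methylene end C1, which bears the amino group. On the right, C4 carries the methyl group, C1 and C5, while C5 and C8 belong to the cumulated unit of a ketene that ends in the oxygen. One bond forms, C1-C4, and one breaks, C1-C8. C8-C5 rises to a double bond, and C5-C4 drops to a single bond. C1 has to travel from one end of the chain of C4, C5 and C8 to the other.

What would that passage cost? The forecaster reasoned that a migration of this kind had no low-energy orbital route. It expected C1 to bridge C4 and C8 in a four-membered arrangement with its old bond largely broken. The transition state would then carry biradical or zwitterionic character, and the forecaster reasoned from this to its figure for the barrier.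

Where should the saddle lie, and how long should the two bonds be there? The forecaster judged the ketene less favourable than the conjugated enone, and it concluded that the step would be uphill in energy. It expected this to pull the saddle toward the ketene geometry, with the pi system already shifted and the transition state late. At that point C1-C8 should be stretched past bonding, while C1-C4 should be long yet clearly interacting, and C1 should stand roughly symmetrically between C4 and C8.

How high is the pass? What follows is electronic energy at ωB97M-V/def2-TZVP on geometries from B3LYP-D3(BJ)/def2-SVP in the gas phase wherever nothing else is named, with each barrier counted from the minimum at the reactant end of the path. For this migration the calculation gives a barrier of 88.7 kcal/mol in electronic energy above the minimum at the reactant end of the path at ωB97M-V/def2-TZVP//B3LYP-D3(BJ)/def2-SVP in the gas phase. The blind forecast of 50.0 kcal/mol for the barrier in electronic energy above the minimum at the reactant end of the path at ωB97M-V/def2-TZVP//B3LYP-D3(BJ)/def2-SVP in the gas phase lies 38.7 kcal/mol under the calculated value.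

What separates the two ends of the path? The step closes with a 3.5 kcal/mol reaction energy in electronic energy between the minima at the two ends of the path at ωB97M-V/def2-TZVP//B3LYP-D3(BJ)/def2-SVP in the gas phase. How many stages lie between them? The path has a single stage.

How do the atoms stand at the saddle? There the reacting atoms C1, C4, C5 and C8 form a ring of four atoms. The breaking bond starts with C1-C8 measuring 1.53 Å at the reactant end of the path, and the saddle point has C1-C8 measuring 2.25 Å at the transition state. The forecast of 2.20 Å for C1-C8 is 0.05 Å shorter than the calculated value and counts as a hit. The product holds the new bond with C1-C4 measuring 1.54 Å at the product end of the path, and the saddle point has C1-C4 measuring 2.51 Å at the transition state. The forecast of 2.20 Å for C1-C4 is 0.31 Å shorter than the calculated value. Side by side, C1-C4 at the transition state, 2.51 Å, is longer than C1-C8, 2.25 Å.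

How far have the bonds come? Bond orders are Wiberg bond orders in the IAO basis and charges are IAO charges, at B3LYP-D3(BJ)/def2-SVP. The saddle point shows a C1-C8 bond order of 0.36 at the transition state and a C1-C4 bond order of 0.28. The chain between the two ends of the migration carries a C8-C5 bond order of 1.49 and a C5-C4 bond order of 1.28. C1-C8 stands at 63% of its change in bond order, and C1-C4 stands at 28% of its change in bond order. On average the two forming and breaking bonds stand at 45% of their change in bond order, with a synchronicity of 0.62 at the transition state. The blind forecast that the transition state would be late does not hold: the saddle point is central.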